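`C/[CH:2]=[CH:4]/[CH:9]=[CH:7]\[C:3](C1CCC1)=[C:1]=O`

What is the barrier of this step in each of two calculations, where does the step lie among its class, and what carries over to a next step? A methyl group sits on C2 and a cyclobutyl group on C3, and C3 is the neighbour of the ketene carbon C1, as drawn in `C/[CH:2]=[CH:4]/[CH:9]=[CH:7]\[C:3](C1CCC1)=[C:1]=O>>C[C@H:2]1[CH:4]=[CH:9][CH:7]=[C:3](C2CCC2)[C:1]1=O`. The step drawn here, read from left to right, is a six-electron ring closure of a dienylketene to a cyclohexa-2,4-dienone. The reactant is an open chain in which C2-C4 and C7-C9 are drawn as double bonds, C4-C9 and C3-C7 as single bonds, and C1 is doubly bonded to both C3 and the oxygen. The new bond is C1-C2, joining the ketene carbon to the chain end that bears the methyl group. C1-C3 drops to a single bond, C2-C4 drops to a single bond and C7-C9 drops to a single bond, while C3-C7 rises to a double bond and C4-C9 rises to a double bond. The product `C[C@H:2]1[CH:4]=[CH:9][CH:7]=[C:3](C2CCC2)[C:1]1=O` contains a six-membered ring. In it C1 bears the ketone oxygen, C2 bears a hydrogen and the methyl group as a stereocentre, and C3 bears the cyclobutyl group on its double bond to C7. Barriers from the reactant at its lowest located minimum, in electronic energy, in the gas phase, on geometries optimised at B3LYP-D3(BJ)/def2-SVP. The barrier of this step: 12.0 kcal/mol at M06-2X/def2-TZVP; 11.4 kcal/mol at ωB97M-V/def2-TZVP; the move, -0.6 kcal/mol. The 115 steps of its class computed alike show -0.7 kcal/mol in the median for that change, eight of ten between -1.1 kcal/mol and -0.4 kcal/mol: this step lies inside that span. What carries over to a next step computed alike is the barrier at M06-2X/def2-TZVP plus the class's median, with an allowance of 0.4 kcal/mol, as an estimate of the barrier at ωB97M-V/def2-TZVP: of the steps counted, eight of ten or more bear that out. Taken as it is, this step's barrier at M06-2X/def2-TZVP misses the one at ωB97M-V/def2-TZVP by 0.6 kcal/mol; once the median is added the distance is 0.1 kcal/mol (the sum: 11.3 kcal/mol): within the allowance. This step belongs to the 115 steps counted.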